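`C[C:9]1=[CH:2][CH:6]=[CH:3]C1.C1COC([CH:7]=[O:4])O1`

What does putting a methoxy group on C9, in place of a methyl group, do to this ring closure?

Begin with the ring of six reacting atoms: C3, C6, C2, C9, O4 and C7. For the methyl member the reaction is drawn as `C[C:9]1=[CH:2][CH:6]=[CH:3]C1.C1COC([CH:7]=[O:4])O1>>C[C@@:9]12C[C@@H:3]([CH:6]=[CH:2]1)[C@H:7](C1OCCO1)[O:4]2`, and for the methoxy member as `CO[C:9]1=[CH:2][CH:6]=[CH:3]C1.C1COC([CH:7]=[O:4])O1>>CO[C@:9]12C[C@H:3]([CH:6]=[CH:2]1)[C@@H:7](C1OCCO1)[O:4]2`. Four of the ring atoms belong to the diene, and O4 and C7 are the carbonyl group of `[O:4]=[CH:7]C1OCCO1`. Two bonds form, C3-C7 and C9-O4. Walking round the ring, C7-O4 drops to a single bond, C3-C6 and C2-C9 each drop to a single bond, and C6-C2 rises to a double bond.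

Now find the change. The group that varies stands directly on C9, an atom that gains a bond. The diene of the methyl member is `CC1=CC=CC1`, and that of the methoxy member is `COC1=CC=CC1`. The two reactions differ in that one group and in nothing else.

That leaves a few things to ask. How high is the barrier in each member? Does the new group touch both new bonds, or one of them? What charge do the atoms of the new carbon-oxygen bond carry? Where does the step end?

Energies come in here, and unless something else is named, an energy here is an electronic energy at ωB97M-V/def2-TZVP on geometries from B3LYP-D3(BJ)/def2-SVP in the gas phase and a barrier is counted from the separated molecules. The members are compared by their exo transition states, and the endo ones are left out. In the calculation, going from the methyl member to the methoxy member lowers the barrier in electronic energy above the separated molecules at ωB97M-V/def2-TZVP//B3LYP-D3(BJ)/def2-SVP in the gas phase by 3.5 kcal/mol, from 11.7 kcal/mol to 8.2 kcal/mol.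

Now look at each transition state, one bond at a time. For what follows, charges are IAO charges and bond orders are Wiberg bond orders in the IAO basis, at B3LYP-D3(BJ)/def2-SVP. Begin with C9-O4, the bond that closes on the atom carrying the group. How long is it in each member? C9-O4 at the transition state of the methyl member, 2.22 Å, is shorter than that bond at the transition state of the methoxy member, 2.30 Å. Now turn to C3-C7, the other new bond, at the opposite end of the diene. Here the two members are about the same in the C3-C7 distance, the charge on C3 and the charge on C7, all at the transition state.

Return to the atoms of C9-O4 and look at their charges. The charge on C9 at the transition state of the methyl member, 0.16 e, is more negative than that at the transition state of the methoxy member, 0.32 e. On the oxygen end, the charge on O4 at the transition state of the methoxy member, -0.56 e, is more negative than that at the transition state of the methyl member, -0.52 e.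

Within each transition state, which new bond has come further? At the transition state of the methyl member, C3-C7 is further along than C9-O4, and at the transition state of the methoxy member, C9-O4 is less advanced than C3-C7. And where does each transition state stand on its path? The transition state of the methyl member is central, and the transition state of the methoxy member is early.

Where does the step end? The reaction energy in electronic energy between the separate, relaxed molecules of the two sides at ωB97M-V/def2-TZVP//B3LYP-D3(BJ)/def2-SVP in the gas phase for the methyl member, -19.1 kcal/mol, and that for the methoxy member, -19.3 kcal/mol, are about the same.

Energies also come from the geometry optimisation itself, and there the barrier in electronic energy above the separated molecules at B3LYP-D3(BJ)/def2-SVP in the gas phase for the methoxy member, 3.4 kcal/mol, is lower than that for the methyl member, 6.9 kcal/mol.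

Does the C9-O4 distance at the transition state go along with the barrier here?

In this pair the lower barrier in electronic energy above the separated molecules at ωB97M-V/def2-TZVP//B3LYP-D3(BJ)/def2-SVP in the gas phase goes with the longer C9-O4 distance at the transition state.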